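On seeing the structures, the forecaster would go straight to the bridge made of one oxygen and one carbonyl carbon.

The step as drawn is `C[C@]1(C=O)C[C@@H:6]2[C:9](=O)[O:8][C@H:2]1[CH:4]=[CH:7]2>>O=[C:9]=[O:8].C[C@]1(C=O)C[CH:6]=[CH:7][CH:4]=[CH:2]1`.

As drawn, from left to right, this step is a retro-Diels-Alder loss of carbon dioxide from the bicyclic adduct of a 2-pyrone and an alkene.

Read the drawing atom by atom. C2 and C6 are the two bridgehead carbons, and three paths link them. One runs through O8 and C9, the ester group of the bridge. One runs through C4 and C7, which share a double bond. The third runs through a methylene and the quaternary carbon that carries the methyl and aldehyde groups, and this quaternary carbon is bonded to C2. C6-C9 breaks and C2-O8 breaks, so the bridge leaves as carbon dioxide. That makes two bonds that break, and none that forms between separate atoms. In the six-membered ring that remains, C6-C7 rises to a double bond, C4-C2 rises to a double bond and C7-C4 drops to a single bond. O8-C9 gains double-bond character in the departing molecule. The methyl and aldehyde groups stay where they are drawn, on the quaternary carbon of the new diene.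

The forecaster reasoned that the stability of carbon dioxide and the conjugation gained in the diene should make the reaction strongly downhill. The forecaster judged that breaking two sigma bonds in one transition state would be repaid only in part by the forming pi system, and it expected a climb to match. The forecaster reasoned that a weak carbon-oxygen bond and an already stable leaving fragment should ease that climb a little. The forecaster argued that C2-O8 should be the weaker of the two bonds and that stretching it should build positive character at C2. The forecaster reasoned that the neighbouring double bond could spread that charge. The forecaster expected C2-O8 to stretch further than C6-C9 at the transition state, and it guessed a length for each. The forecaster concluded that so strong a pull downhill should leave the transition state central, roughly midway along the path.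

Now to the calculation. The setting, unless another is named: electronic energy, B3LYP-D3(BJ)/def2-TZVP//B3LYP-D3(BJ)/def2-SVP, the gas phase, with a barrier measured from the minimum at the reactant end of the path.

For the whole step from the bicycle to the two products, the calculation gives a -14.0 kcal/mol reaction energy in electronic energy between the minima at the two ends of the path at B3LYP-D3(BJ)/def2-TZVP//B3LYP-D3(BJ)/def2-SVP in the gas phase.

How high is the climb on the way there? Keeping the structures of the saddle point and of the minima on both sides as B3LYP-D3(BJ)/def2-SVP gave them, the barrier in electronic energy above the minimum at the reactant end of the path in the gas phase is 32.3 kcal/mol at B3LYP-D3(BJ)/def2-SVP, 39.6 kcal/mol at M06-2X/6-311+G(d,p), 39.6 kcal/mol at ωB97M-V/def2-TZVP, 37.5 kcal/mol at ωB97X-D/def2-TZVP and 29.8 kcal/mol at B3LYP-D3(BJ)/def2-TZVP. The blind forecast of 31.0 kcal/mol for the barrier in electronic energy above the minimum at the reactant end of the path at B3LYP-D3(BJ)/def2-TZVP//B3LYP-D3(BJ)/def2-SVP in the gas phase came out 1.2 kcal/mol too high, which counts as a hit.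

Turning to the bridge, take the link from one bridgehead to the carbonyl carbon. The optimised structures have a C6-C9 distance of 1.53 Å at the reactant end of the path and a C6-C9 distance of 1.78 Å at the transition state. The forecast of 2.05 Å for C6-C9 came out 0.27 Å too long.

For the link from the other bridgehead to the oxygen, the same two points of the path show a C2-O8 distance of 1.44 Å at the reactant end of the path and a C2-O8 distance of 2.18 Å at the transition state. The forecast of 2.20 Å for C2-O8 came out 0.02 Å too long, which counts as a hit.

How far has each change gone at the saddle point? The bond orders are of Wiberg's kind, in the IAO basis and the charges are IAO charges, at B3LYP-D3(BJ)/def2-SVP. The two breaking bonds carry a C6-C9 bond order of 0.60 at the transition state and a C2-O8 bond order of 0.27. Around the ring, the same structure has a C6-C7 bond order of 1.26, a C4-C2 bond order of 1.44 and a C7-C4 bond order of 1.44. The departing fragment shows an O8-C9 bond order of 1.49. The path runs in one stage, with a synchronicity of 0.68 at the transition state. C6-C9 stands at 36% of its change in bond order at the transition state, and C2-O8 stands at 70% of its change in bond order. On average the two breaking bonds stand at 53% of their change in bond order. The blind forecast that the transition state would be central holds: the transition state is central. This step's reaction energy is better taken from ωB97M-V/def2-TZVP, which on the same geometries gives -6.1 kcal/mol.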